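Look at the ends of this chain, class, before anything else: `C/[CH:8]=[CH:5]/[CH2:1][CH2:2]/[CH:9]=[CH:7]/c1cccc(Cl)c1>>C[C@@H:8]([CH:5]=[CH2:1])[C@H:7](c1cccc(Cl)c1)[CH:9]=[CH2:2]`. You see a methyl group on C8 and a chlorophenyl group on C7. Next to them stand C5 and C9, with C5 double-bonded to C8 and C9 double-bonded to C7. C1 and C2 are plain methylene carbons, joined to each other, to C5 and to C9. Which bonds must change? C8-C7 forms and C1-C2 breaks. C5-C1 rises to a double bond, and C2-C9 rises to a double bond. C8-C5 drops to a single bond, and C9-C7 drops to a single bond.

The step drawn here, read from left to right, is a Cope rearrangement.

What might you expect from the structures alone? The forecaster reasoned that the six reacting atoms would lie in a boat, with C5 and C9 close enough to repel each other. That arrangement should cost energy, and the barrier should stand noticeably above that of an unsubstituted case. The aryl group on C7 should help somewhat, and the remote chlorine should do little. The forecaster expected one stage, with bond breaking and bond forming running through the same cyclic transition state. The forecaster argued that the aryl group should encourage bond breaking, so C1-C2 should change before C8-C7. It reasoned that reactant and product should lie close in energy, so the transition state should be central.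

Now walk along the path with me, from the reactant end. What follows is electronic energy at B3LYP-D3(BJ)/def2-SVP in the gas phase, with each barrier counted from the minimum at the reactant end of the path, wherever nothing else is named. The path computed for this step runs through the boat saddle point, though the chair is lower in energy. By bond order is meant the Wiberg bond order in the IAO basis. Keep your eye on C8-C7 and C1-C2: the point at 25% of the stretch of the path in which the bonds change has an electronic energy at B3LYP-D3(BJ)/def2-SVP in the gas phase of 31.1 kcal/mol above the minimum at the reactant end of the path, with 2.59 Å for C8-C7 (bond order 0.09), 2.06 Å for C1-C2 (0.66).

Where does the transition state lie? The transition state comes at 52% of the stretch of the path in which the bonds change. The blind forecast that the transition state would be central holds: the two forming and breaking bonds have made 54% of their change in bond order at the transition state, on average: by that measure (under 40% early, over 60% late) it is central; where it lies on the way, in per cent of the stretch, is another measure.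

Do the two bonds change together, or one after the other? The blind forecast that C1-C2 would change before C8-C7 along the path holds: along the path C1-C2 changes before C8-C7. Put as positions on the way, C1-C2 is half changed at 36% of the stretch of the path in which the bonds change, and C8-C7 is half changed at 62% of that stretch. For the profile as a whole, the blind forecast that the path would run in one stage holds: the path has a single stage.

How high is the barrier? It comes out as a barrier of 47.1 kcal/mol at ωB97M-V/def2-TZVP//B3LYP-D3(BJ)/def2-SVP in the gas phase, in electronic energy, above the minimum at the reactant end of the path. The path's own barrier stands at a barrier of 39.1 kcal/mol at B3LYP-D3(BJ)/def2-SVP in the gas phase, in electronic energy, above the minimum at the reactant end of the path. The blind forecast of 43.0 kcal/mol for the barrier in electronic energy above the minimum at the reactant end of the path at B3LYP-D3(BJ)/def2-SVP in the gas phase was 3.9 kcal/mol too high.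

Now return to C8-C7 and C1-C2 near the close of that stretch: the point at 96% of the stretch of the path in which the bonds change has an electronic energy at B3LYP-D3(BJ)/def2-SVP in the gas phase of 25.0 kcal/mol above the minimum at the reactant end of the path, with 1.76 Å for C8-C7 (bond order 0.83), 2.83 Å for C1-C2 (0.02). The path goes on beyond the point at 96% of that stretch: the energy there is still 17.3 kcal/mol above the minimum at the product end of the path. The calculation gives a reaction energy of 7.7 kcal/mol at B3LYP-D3(BJ)/def2-SVP in the gas phase, in electronic energy, between the minima at the two ends of the path. At this level the product lies further above the reactant than the forecaster expected when it put the two close in energy.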